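Two five-membered rings, alike but for one group. In `COC(=O)[C:5]1=[C:3](c2ccccc2F)[N:8](C)[C:10](=[O:6])[C:1]1=[O:2]` the ring runs C1, C5, C3, N8, C10. C1 and C10 each carry a carbonyl oxygen, N8 carries a methyl group, C5 carries the ester group, and C3 carries the 2-fluorophenyl group. In `COC(=O)[C:5]1=[C:3](N(C)C(C)=O)[N:8](C)[C:10](=[O:6])[C:1]1=[O:2]` an acetyl(methyl)amino group stands on C3 in its place, and every other atom is the same.

Which bonds change? The step as drawn is `COC(=O)[C:5]1=[C:3](c2ccccc2F)[N:8](C)[C:10](=[O:6])[C:1]1=[O:2]>>COC(=O)[C:5](/[C:3](c1ccccc1F)=[N:8]/C)=[C:1]=[O:2].[C-:10]#[O+:6]`, and the other member runs the same way. N8-C10 and C10-C1 break, and C10 departs with O6 as carbon monoxide. N8-C3 rises to a double bond, C1-C5 rises to a double bond, C10-O6 rises to a triple bond, and C5-C3 drops to a single bond. An open chain stays behind, with an imine at C3 and a ketene at C1. The changed group sits on C3, an atom that neither gains nor loses a bond, and N8 next to it is one end of a breaking bond.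

What should the change do to the barrier? The forecaster reasoned that the 2-fluorophenyl group would stabilise both ends of the step about equally and stay close to neutral on the barrier. The forecaster reasoned that the nitrogen of the acetyl(methyl)amino group would donate into the developing double bond between C3 and N8 and would stabilise the transition state more than the reactant. The forecaster expected the acetyl(methyl)amino member to have the lower barrier, and it expected the acetyl group to limit the gap by blunting that donation.

What follows is electronic energy at ωB97M-V/def2-TZVP on geometries from B3LYP-D3(BJ)/def2-SVP in the gas phase wherever nothing else is named, with each barrier counted from the reactant at its lowest located minimum. On the direction of the effect: the blind forecast that the acetyl(methyl)amino member would have the lower barrier holds: the barrier in electronic energy above the reactant at its lowest located minimum at ωB97M-V/def2-TZVP//B3LYP-D3(BJ)/def2-SVP in the gas phase for the 2-fluorophenyl member, 42.7 kcal/mol, is higher than that for the acetyl(methyl)amino member, 41.4 kcal/mol. The blind forecast of 2.5 kcal/mol for the gap by which the acetyl(methyl)amino member would lie below the other, both barriers taken in electronic energy above the reactant at its lowest located minimum at ωB97M-V/def2-TZVP//B3LYP-D3(BJ)/def2-SVP in the gas phase, came out 1.2 kcal/mol too large, which counts as a hit.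

How far apart are the two barriers, read from one member to the other? In the calculation, the barrier in electronic energy above the reactant at its lowest located minimum at ωB97M-V/def2-TZVP//B3LYP-D3(BJ)/def2-SVP in the gas phase of the acetyl(methyl)amino member lies 1.3 kcal/mol below that of the 2-fluorophenyl member.

What do the two transition states show? The bond orders are of Wiberg's kind, in the IAO basis and the charges are IAO charges, at B3LYP-D3(BJ)/def2-SVP. The bonds to ask about are N8-C10, on the atom next to C3, and then C10-C1. The two members are about the same in the share of its change in bond order that N8-C10 has made, the share of its change in bond order that C10-C1 has made, the charge on N8 and the charge on C1, all at the transition state. The atom shared by both breaking bonds is C10, and the optimised structures show a charge of 0.18 e on C10 at the transition state of the 2-fluorophenyl member beside a charge of 0.20 e on C10 at the transition state of the acetyl(methyl)amino member. Along the path, the transition state is late in both members.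

Where does the step end? The products are `C/N=C(/C(=C=O)C(=O)OC)c1ccccc1F` and `C/N=C(/C(=C=O)C(=O)OC)N(C)C(C)=O`, each with carbon monoxide. The reaction energy in electronic energy between the separate, relaxed molecules of the two sides at ωB97M-V/def2-TZVP//B3LYP-D3(BJ)/def2-SVP in the gas phase for the 2-fluorophenyl member, 28.4 kcal/mol, and that for the acetyl(methyl)amino member, 27.5 kcal/mol, are about the same.

And the barriers at the level of the geometries? The barrier in electronic energy above the reactant at its lowest located minimum at B3LYP-D3(BJ)/def2-SVP in the gas phase for the acetyl(methyl)amino member, 44.1 kcal/mol, is lower than that for the 2-fluorophenyl member, 45.4 kcal/mol.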